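`COC(=O)[C:2](=[CH2:6])[CH2:9][O:7][C:3]#[N:8]>>COC(=O)[C:2]([CH2:6][N:8]=[C:3]=[O:7])=[CH2:9]`

`C[Si](C)(C)[C:2](=[CH2:6])[CH2:9][O:7][C:3]#[N:8]>>C[Si](C)(C)[C:2]([CH2:6][N:8]=[C:3]=[O:7])=[CH2:9]`

Taken from left to right as drawn, the one reaction is a [3,3]-sigmatropic rearrangement of an allylic cyanate or thiocyanate to an isocyanate or isothiocyanate and so is the other.

One thing differs between the two starting materials: the group on C2, which is a methoxycarbonyl group in the methoxycarbonyl member and a trimethylsilyl group in the trimethylsilyl member. The first is tied to C2 through its carbonyl carbon, the second through its silicon. The rest of the drawing I can read for both members at once. On the left-hand side, C2 carries a terminal methylene, C6, through a double bond and a second methylene, C9, through a single bond. C9 carries O7, and O7 carries the cyano carbon C3, which is triple-bonded to N8. On the right-hand side stands the isocyanate, with C6 carrying N8 and a chain of N8, C3 and O7 joined by two double bonds. The new bond is N8-C6, and the bond that is gone is O7-C9. On the right, C2-C6 is a single bond, C9-C2 a double bond, C3-O7 a double bond, and N8-C3 a double bond in place of the triple one. The changed group is on C2 on both sides, so it sits on an atom whose own bonds change, C2-C6 and C9-C2. That same atom is next to C6 and C9, the carbons of N8-C6 and O7-C9.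

For both members the reaction energy is taken between the reactant and the product, each at its lowest located minimum, right-hand side less left-hand side; only the medium changes; the reaction energies stay electronic and at B3LYP-D3(BJ)/def2-SVP; lower means further towards the negative; at 1.0 kcal/mol or less apart, two reaction energies are too close to call; structures are not part of the comparison: reactants and products are the gas-phase ones in both media.

In the gas phase the reaction energy of the methoxycarbonyl member is -32.0 kcal/mol and that of the trimethylsilyl member -30.0 kcal/mol; the methoxycarbonyl member's reaction energy is the lower of the two, by 2.0 kcal/mol.

For the reaction energy in a conductor-like polarizable continuum model of acetonitrile the calculation returns -28.7 kcal/mol for the methoxycarbonyl member and -26.4 kcal/mol for the trimethylsilyl member; the two differ by 2.3 kcal/mol, with the methoxycarbonyl member the lower.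

The difference, the trimethylsilyl member's reaction energy less the methoxycarbonyl member's, is itself a reaction energy: that of a formal exchange, the trimethylsilyl member's reaction run forwards and the methoxycarbonyl member's run backwards.

Between the gas phase and the conductor-like model of acetonitrile the shifts in reaction energy are +3.3 kcal/mol for the methoxycarbonyl member, +3.6 kcal/mol for the trimethylsilyl member; the difference between the two changes by 0.3 kcal/mol, from +2.0 kcal/mol to +2.3 kcal/mol.

In this class, where 205 pairs of 147 reactions are counted, by size, reaction energies shift by 2.8 kcal/mol in the median and differences change by 0.5 kcal/mol; eight in ten differences change by no more than 1.0 kcal/mol; of 151 pairs with a lower member in the gas phase, that member is still the lower in the conductor-like model of acetonitrile in 136, the other one in none, and the call is too close in 15; that count includes this pair.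

If a further pair from the class is to be judged, take the difference in the conductor-like model of acetonitrile to be its value in the gas phase: within 1.0 kcal/mol of that value eight times out of ten; in 136 of the 151 ranked pairs the lower member stays the same; the 0.5 kcal/mol of a difference compares with 2.8 kcal/mol for a reaction energy on its own: at least double; whether the continuum model is right in itself, these counts do not say.

Held against that rule, this pair's difference changes by 0.3 kcal/mol, within the rule's 1.0 kcal/mol; the ranking is the same both times: the methoxycarbonyl member lies lower in the gas phase and in the conductor-like model of acetonitrile.

How often such an estimate holds was counted on some computed cases of the class; for further cases it may hold less often.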